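`[O-]/C=[CH:3]/[O+:1]=[CH2:9].C[CH3:2]`

Before any number is trusted, the bookkeeping has to be right. Two bonds are to be made: C3-H2 forms and C9-C2 forms. One bond, C2-H2, breaks. The partners are `[O-]/C=[CH:3]/[O+:1]=[CH2:9]` and ethane, `C[CH3:2]`, and what comes out is `C[CH2:2][CH2:9][O:1][CH2:3]C=O`.

What do the drawings alone say? In the charged partner, O1 carries a formal positive charge and is drawn with a double bond to the methylene carbon C9. On its other side O1 is bonded to C3, and C3 is doubly bonded to a carbon that bears the negative oxygen. Ethane offers the carbon C2 and its hydrogen H2. In the product, C9 is joined to C2, the former H2 stands on C3, the neighbouring carbon has become an aldehyde carbon, and no formal charge is left. The bond C9-O1 drops to a single bond, as does the bond from C3 to the neighbouring carbon, while that carbon's bond to oxygen rises to a double bond. The reacting atoms C3, O1, C9, C2 and H2 close a ring of five atoms at the transition state.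

That leaves the questions which the drawings cannot settle. How does the hydrogen pass from C2 to C3 along the path? Where on the path does the transition state lie? How high is it? Does the path run in a single stage or in several?

Two conventions have to be fixed, or the numbers mean nothing. On energies: unless something else is named, an energy here is an electronic energy at B3LYP-D3(BJ)/def2-SVP in the gas phase, and a barrier is counted from the complex of the two partners. On bonding: the bond orders are of Wiberg's kind, in the IAO basis.

Now the path itself, from the reactant end. The thing to look at on the climb is the place of H2 between its two carbons, and the distance between C9 and C2. In the calculation, 27% into the stretch of the path in which the bonds change, the electronic energy at B3LYP-D3(BJ)/def2-SVP in the gas phase stands at 20.6 kcal/mol above the complex of the two partners; C3-H2 is 1.76 Å long (bond order 0.13), C9-C2 is 2.45 Å long (0.12), C2-H2 is 1.13 Å long (0.82).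

Where, then, is the top? According to the computed path, the transition state lies at 48% of the stretch of the path in which the bonds change. A sceptic asks next how the hydrogen is shared there, and the bond orders say that C2-H2 and C3-H2 are about equally far along at the transition state. As for the character of the saddle point, judged by how far the bond changes have come, the transition state is central. On the number of stages, the path has a single stage.

How high is that top? The optimised structures yield a barrier in electronic energy above the complex of the two partners at B3LYP-D3(BJ)/def2-SVP in the gas phase that comes to 29.1 kcal/mol. One functional is one opinion, and a second one on the same geometries returns a barrier in electronic energy above the complex of the two partners at ωB97M-V/def2-TZVP//B3LYP-D3(BJ)/def2-SVP in the gas phase that comes to 25.9 kcal/mol.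

What remains to be checked is the far side of the top. There the hydrogen, the carbon it came from, and the carbon-carbon distance are again the things to inspect: 77% into the stretch of the path in which the bonds change, the electronic energy at B3LYP-D3(BJ)/def2-SVP in the gas phase stands at 2.4 kcal/mol above the complex of the two partners; C3-H2 is 1.11 Å long (bond order 0.86), C9-C2 is 2.15 Å long (0.82), C2-H2 is 1.89 Å long (0.06).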